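What separates the four paths by which `C[CH:1]=[N+:2]=[N-:3]` can add across the ring double bond of `COC[C:4]1=[CH:6]CCC1`?

The same two molecules start all four paths, and the fork lies in which atoms meet and in the configuration of the product. The molecule with the nitrogens offers C1, which carries a methyl group and a hydrogen, and the terminal nitrogen N3, with the central nitrogen N2 between them. The ring molecule offers the two ends of its double bond: C4, which carries the methoxymethyl group, and C6, which carries a hydrogen, in a ring of five carbons. Path 1 and path 2 join C1 to C4 and N3 to C6, as drawn in `C[CH:1]=[N+:2]=[N-:3].COC[C:4]1=[CH:6]CCC1>>COC[C@:4]12CCC[C@H:6]1[N:3]=[N:2][C@@H:1]2C`. Path 3 and path 4 join the atoms the other way round, as drawn in `C[CH:1]=[N+:2]=[N-:3].COC[C:4]1=[CH:6]CCC1>>COC[C@@:4]12CCC[C@@H:6]1[C@@H:1](C)[N:2]=[N:3]2`: here C1-C6 and N3-C4 form. On all four paths C1-N2 drops to a single bond and C4-C6 drops to a single bond. Each product has a new ring of five atoms, holding N2 and N3, that shares C4 and C6 with the old ring. Each product also has three stereocentres, at C1, C4 and C6. Path 2 and path 1 lead to `COC[C@:4]12CCC[C@H:6]1[N:3]=[N:2][C@@H:1]2C` and `COC[C@@:4]12CCC[C@@H:6]1[N:3]=[N:2][C@@H:1]2C`, which differ in configuration. Path 3 and path 4 lead to `COC[C@@:4]12CCC[C@@H:6]1[C@@H:1](C)[N:2]=[N:3]2` and `COC[C@@:4]12CCC[C@@H:6]1[C@H:1](C)[N:2]=[N:3]2`, which differ at C1.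

Comparing bonds along the way takes a measure: by bond order is meant the Wiberg bond order in the IAO basis, at B3LYP-D3(BJ)/def2-SVP. Three questions are open. How far have the forming bonds come at each transition state? How high is each barrier? Does anything about the products go along with the barriers?

At each transition state the reacting atoms form a ring of five atoms. Take path 2. C1-C4 has covered 33% of the way to its product bond order at the transition state of path 2, and N3-C6 has covered 31% of the way to its product bond order. For the energies from here on, unless the sentence names something else, read every energy as electronic energy at ωB97M-V/def2-TZVP on geometries from B3LYP-D3(BJ)/def2-SVP in the gas phase and every barrier as measured from the separated molecules. This structure has a 15.5 kcal/mol barrier in electronic energy above the separated molecules at ωB97M-V/def2-TZVP//B3LYP-D3(BJ)/def2-SVP in the gas phase on path 2.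

Path 3 joins the other pairs of atoms. C1-C6 has covered 34% of the way to its product bond order at the transition state of path 3, while N3-C4 has covered 26% of the way to its product bond order. The saddle point shows a 13.5 kcal/mol barrier in electronic energy above the separated molecules at ωB97M-V/def2-TZVP//B3LYP-D3(BJ)/def2-SVP in the gas phase on path 3.

Path 4 forms the bonds of path 3 and differs from it in the configuration at C1. C1-C6 has covered 34% of the way to its product bond order at the transition state of path 4, while N3-C4 has covered 28% of the way to its product bond order. Here the calculation arrives at a 14.1 kcal/mol barrier in electronic energy above the separated molecules at ωB97M-V/def2-TZVP//B3LYP-D3(BJ)/def2-SVP in the gas phase on path 4.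

Path 1 forms the bonds of path 2 and leads to the other configuration. C1-C4 has covered 33% of the way to its product bond order at the transition state of path 1, and N3-C6 has covered 30% of the way to its product bond order. This saddle point comes to a 14.6 kcal/mol barrier in electronic energy above the separated molecules at ωB97M-V/def2-TZVP//B3LYP-D3(BJ)/def2-SVP in the gas phase on path 1. Across these structures, the transition state is early in all four paths.

How do the barriers stand against one another? The series covers a range of 2.0 kcal/mol between the lowest and the highest value of the barrier in electronic energy above the separated molecules at ωB97M-V/def2-TZVP//B3LYP-D3(BJ)/def2-SVP in the gas phase in the series. Within the pair that joins C1 to C6, the barrier in electronic energy above the separated molecules at ωB97M-V/def2-TZVP//B3LYP-D3(BJ)/def2-SVP in the gas phase of path 3 and that of path 4 lie 0.6 kcal/mol apart, which counts as about the same. Path 3 and path 4 lie too close to name a winner. Within the pair that joins C1 to C4, the barrier in electronic energy above the separated molecules at ωB97M-V/def2-TZVP//B3LYP-D3(BJ)/def2-SVP in the gas phase on path 2, 15.5 kcal/mol, and that on path 1, 14.6 kcal/mol, are about the same. Between the two pairs, the barrier in electronic energy above the separated molecules at ωB97M-V/def2-TZVP//B3LYP-D3(BJ)/def2-SVP in the gas phase on path 2, 15.5 kcal/mol, is higher than that on path 3, 13.5 kcal/mol. For path 1, going from path 3 to path 1 raises the barrier in electronic energy above the separated molecules at ωB97M-V/def2-TZVP//B3LYP-D3(BJ)/def2-SVP in the gas phase by 1.1 kcal/mol, from 13.5 kcal/mol to 14.6 kcal/mol.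

How even are the two forming bonds at each saddle point? C1-C4 and N3-C6 are about equally far along at the transition state of path 2, and C1-C4 and N3-C6 are about equally far along at the transition state of path 1. With the four paths side by side, in rising order of the synchronicity at the transition state: path 3, 0.88, and path 4, 0.90, about the same; path 1, 0.96, and path 2, 0.96, about the same.

Each path ends in its own product, drawn above. For these four products, in rising order of the reaction energy in electronic energy between the separate, relaxed molecules of the two sides at ωB97M-V/def2-TZVP//B3LYP-D3(BJ)/def2-SVP in the gas phase: path 3, -45.8 kcal/mol; path 4, -44.7 kcal/mol; path 1, -43.2 kcal/mol, and path 2, -42.7 kcal/mol, about the same. Does the reaction energy go along with the barrier here?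

Among the four paths, in every pair that differs in both, the lower barrier in electronic energy above the separated molecules at ωB97M-V/def2-TZVP//B3LYP-D3(BJ)/def2-SVP in the gas phase goes with the lower reaction energy between the separate, relaxed molecules of the two sides.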